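The bonds at stake sit in this reaction, `CC(=O)[N-:9]/[N+:1](C)=[N:4]/C.COC(=O)[CH:7]=[CH2:3]>>COC(=O)[C@@H:7]1[N:4](C)[N:1](C)[N:9](C(C)=O)[CH2:3]1`: N4-C7 and N9-C3 form, N4-N1 drops to a single bond, and C7-C3 drops to a single bond. The azimine carries an acetyl group on N9 and methyl groups on N1 and N4, with the negative charge drawn on N9 and the positive charge on N1. The alkene bears its ester group on C7, and C3 is the bare methylene end. The product has a five-membered ring of three nitrogens in a row and two carbons.

As drawn, from left to right, this step is a 1,3-dipolar cycloaddition of an azimine to an alkene.

The saddle point discussed here is the endo one, with the ester carbonyl group s-cis to the C7-C3 double bond. How high is the climb to it? Which kind of energy does that figure use, and where does the count start?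

For the numbers, the level is ωB97M-V/def2-TZVP//B3LYP-D3(BJ)/def2-SVP in the gas phase and the energies are given in electronic energy, unless something else is named; a barrier is counted from the separated molecules. On that footing the calculation gives a barrier in electronic energy above the separated molecules at ωB97M-V/def2-TZVP//B3LYP-D3(BJ)/def2-SVP in the gas phase that comes to 4.0 kcal/mol. Next on the ladder stands a barrier in electronic energy with zero-point energy above the separated molecules at ωB97M-V/def2-TZVP//B3LYP-D3(BJ)/def2-SVP in the gas phase that comes to 5.9 kcal/mol.

The enthalpy of activation is the heat that must go in to bring the starting molecules to the saddle point at constant pressure. That step of the ladder shows a barrier in enthalpy above the separated molecules at ωB97M-V/def2-TZVP//B3LYP-D3(BJ)/def2-SVP in the gas phase that comes to 5.1 kcal/mol.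

Free energy is the next stop, with a barrier in free energy (harmonic, 1 atm) above the separated molecules at ωB97M-V/def2-TZVP//B3LYP-D3(BJ)/def2-SVP in the gas phase that comes to 20.1 kcal/mol. A different handling of the low modes brings a barrier in free energy (low modes after Grimme, 1 atm) above the separated molecules at ωB97M-V/def2-TZVP//B3LYP-D3(BJ)/def2-SVP in the gas phase that comes to 20.2 kcal/mol. The switch of standard state brings a barrier in free energy (harmonic, 1 M) above the separated molecules at ωB97M-V/def2-TZVP//B3LYP-D3(BJ)/def2-SVP in the gas phase that comes to 18.2 kcal/mol and a barrier in free energy (low modes after Grimme, 1 M) above the separated molecules at ωB97M-V/def2-TZVP//B3LYP-D3(BJ)/def2-SVP in the gas phase that comes to 18.3 kcal/mol.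

All of these count from the two molecules standing apart. The two partners also form a complex, and that complex is a starting point of its own. From there the calculation reports a barrier in electronic energy above the complex of the two partners at ωB97M-V/def2-TZVP//B3LYP-D3(BJ)/def2-SVP in the gas phase that comes to 11.0 kcal/mol. The matching free-energy entry is a barrier in free energy (low modes after Grimme, 1 M) above the complex of the two partners at ωB97M-V/def2-TZVP//B3LYP-D3(BJ)/def2-SVP in the gas phase that comes to 13.2 kcal/mol.

How far apart do the two zeros lie? Counted from the complex of the two partners the barrier in electronic energy at B3LYP-D3(BJ)/def2-SVP in the gas phase is 10.6 kcal/mol higher than counted from the separated molecules. The depth of the complex is no sharp number here: in a double-zeta basis close partners borrow each other's basis functions, and that lowers both the complex and the transition state by a few kcal/mol against the separated molecules.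

Where does the step lead? The step comes with a -29.4 kcal/mol reaction energy in electronic energy between the minima at the two ends of the path at ωB97M-V/def2-TZVP//B3LYP-D3(BJ)/def2-SVP in the gas phase. The calculation also returns a -25.4 kcal/mol reaction energy in electronic energy between the minima at the two ends of the path at B3LYP-D3(BJ)/def2-SVP in the gas phase.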